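At the transition state of the step on our board, does one new carbon-carbon bond stand shorter than the other? Let us write the step out: `c1(/C=C/C(=O)/[CH:9]=[CH:7]/c2nc(c(s2)-c2ccncc2)C)nc(c(-c2ccncc2)s1)C.C1[CH:3]=[CH:2][CH:5]=[CH:4]1>>C(/c1sc(c(n1)C)-c1ccncc1)=C\C(=O)[C@H:9]1[C@@H:7]([C@@H:4]2C[C@H:3]1[CH:2]=[CH:5]2)c1nc(C)c(s1)-c1ccncc1`.

In kind, the step is a Diels-Alder reaction.

We read the left side. The substrate is a ketone with an alkene on each flank of the carbonyl group, and each alkene carries a thiazole ring bearing a methyl group and a pyridine ring. Only one alkene reacts, the one made of C7 and C9. C9 sits directly on the carbonyl carbon, and C7 bears a thiazole ring. In the cyclopentadiene, the methylene group bridges C3 and C4, and the double bonds are C4-C5 and C2-C3.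

Now the right side. C7-C4 forms, and C9-C3 forms. C7-C9 turns into a single bond, C4-C5 and C2-C3 drop to single bonds, and C5-C2 rises to a double bond. The other alkene stays as drawn.

We write our questions up and leave them open. Which end of the reacting alkene, the carbon with the carbonyl group or the carbon with the thiazole ring, makes the closer contact at the transition state? How far has each bond changed there? Which partner gives electrons? What is the barrier, and where does the energy of the product stand? The neural network potential OrbMol v2 yielded structures and energies. The potential approximates ωB97M-V with def2-TZVPD. Energies and geometries both include a correction from a small network taught on similar steps at the potential's target DFT level.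

Take the saddle point. In the calculation, C7-C4 in the transition state, 2.10 Å, is shorter than C9-C3, 2.31 Å. For scale, we write next to these C7-C4 measuring 1.56 Å in the path's last minimum and C9-C3 measuring 1.57 Å at the end of the path.

Lengths give us one measure, and we want a second. GFN2-xTB supplied both the charges and the Wiberg bond orders. The saddle point has a bond order of 0.36 for C7-C4 in the transition state and a bond order of 0.26 for C9-C3. On the substrate, the reacting alkene shows a bond order of 1.40 for C7-C9. Around the cyclopentadiene ring we read a bond order of 1.43 for C4-C5, a bond order of 1.40 for C5-C2 and a bond order of 1.48 for C2-C3.

Which partner gives electrons? The cyclopentadiene has given up electron density at the saddle point, and the substrate has taken up electron density at the saddle point.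

We turn to the energy. Gas-phase electronic energy is meant, measured from the complex of the two partners.

How high is the step? The computation gives a barrier that comes to 17.0 kcal/mol. The barrier counts from one arrangement and conformer of the partners, and a lower one is not ruled out.

And the far side of the step? There we write down an energy of reaction of -21.4 kcal/mol, from the first minimum to the last. The carbonyl group on the alkene lies under the diene (endo), and the other approach is not told here.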